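Which groups sit on or next to the reacting atoms of `CC(=O)c1cccc([C:1]#[N+:2][S-:9])c1.Br[C:8]#[CH:3]>>CC(=O)c1cccc(-[c:1]2[n:2][s:9][c:8](Br)[cH:3]2)c1`?

As drawn, from left to right, this step is a 1,3-dipolar cycloaddition of a nitrile sulfide to an alkyne.

What does each reactant carry? One reactant is the nitrile sulfide `CC(=O)c1cccc([C:1]#[N+:2][S-:9])c1`. Its C1 carries a benzene ring, and that ring has an acetyl group meta to C1. C1 is triply bonded to N2, which has a formal positive charge. N2 is bonded to S9, which has a formal negative charge. The other reactant, `[CH:3]#[C:8]Br`, is bromoacetylene. Its carbon-carbon triple bond joins C8, which carries bromine, to C3, which carries hydrogen.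

What stands on the product side? The product is the isothiazole `CC(=O)c1cccc(-[c:1]2[cH:3][c:8](Br)[s:9][n:2]2)c1`, a neutral molecule with no formal charges. Its five-membered ring holds three carbons, one nitrogen and one sulfur. Starting at C1, the ring runs through N2, S9, C8 and C3, and C3 is bonded back to C1.

Which bonds are new? Two bonds form. C1-C3 joins the carbon with the benzene ring to the carbon with hydrogen. S9-C8 joins the sulfur to the carbon with bromine.

Which bonds are gone? No connection between labelled atoms is gone. The drawing changes in two bonds that remain as connections. C1-N2 is a triple bond in the nitrile sulfide and a ring bond in the product. C3-C8 is a triple bond in bromoacetylene and a ring bond in the product.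

All energies are electronic energies in the gas phase; one set of geometries, optimised at B3LYP-D3(BJ)/def2-SVP, serves both levels; reaction energies are differences between the separate, relaxed molecules of the two sides. From B3LYP-D3(BJ)/def2-SVP to ωB97M-V/def2-TZVP this step's reaction energy goes from -85.4 kcal/mol to -91.7 kcal/mol: a shift of -6.3 kcal/mol. Within the class, over 396 counted steps, the median shift is -6.5 kcal/mol, with eight of ten between -8.3 kcal/mol and -4.7 kcal/mol; this step, one of those counted, lies inside that span. On a further step of the class, take 6.5 kcal/mol off its reaction energy at B3LYP-D3(BJ)/def2-SVP to estimate the one at ωB97M-V/def2-TZVP, give or take 1.8 kcal/mol, as far as that span reaches from the median; that margin is on the change of level alone. On this step: -85.4 kcal/mol less 6.5 kcal/mol gives -91.9 kcal/mol; the calculation at ωB97M-V/def2-TZVP has -91.7 kcal/mol; the two values lie 0.2 kcal/mol apart, inside the margin.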